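On seeing `[CH:9]#[C:5][C@@H:3](C)[O:1][CH:8]=[O:2]` and its product `C[CH:3]=[C:5]=[CH:9][O:2][CH:8]=[O:1]`, the forecaster pictured a purely thermal shift of the formate group across the three carbons C3, C5 and C9. The drawn structures give the bookkeeping. C3 carries a methyl group, the alkyne and the ester oxygen O1. C3-O1 breaks, and O2-C9 forms at the terminal alkyne carbon. The formyl carbon C8 stays attached to both oxygens, so the six atoms C3, C5, C9, O2, C8 and O1 close a ring while the group moves over. The labelled reaction is `C[C@H:3]([C:5]#[CH:9])[O:1][CH:8]=[O:2]>>C[CH:3]=[C:5]=[CH:9][O:2][CH:8]=[O:1]`.

The forecaster reasoned that the ester oxygens should be poor at attacking and poor at leaving when nothing assists them. It thought that the alkyne terminus would be reluctant to take on a new bond, and it expected the barrier to reflect both handicaps. The forecaster argued that the methyl group on C3 should help somewhat by supporting positive charge on the carbon chain as the oxygen departs. It expected the two ends of the path to lie close in energy, so it guessed that the transition state would sit in the middle of the path. For the geometry, the forecaster held that attack on the linear alkyne end should trail the departure of the oxygen. It therefore expected both changing bonds to be stretched well beyond ordinary bonds, with the forming contact the longer of the two.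

Now to the geometry of the saddle point. The calculation gives a C3-O1 distance of 1.45 Å at the reactant end of the path for the bond that has to go, and an O2-C9 distance of 1.39 Å at the product end of the path for the bond that replaces it. Between these two ends, the calculation finds O2-C9 at 1.77 Å and C3-O1 at 1.75 Å at the transition state. The six reacting atoms form a ring there, and the structure has a single imaginary frequency of 589i cm-1. On the motion along that mode, of the stretching of the two forming and breaking bonds in the imaginary mode, O2-C9 makes up 55%.

How far has each bond changed? A word on the bookkeeping: the charges are IAO charges and the bond orders are of Wiberg's kind, in the IAO basis, at B3LYP-D3(BJ)/def2-SVP. By the calculation, the saddle point shows O2-C9 with a bond order of 0.48 at the transition state and C3-O1 with a bond order of 0.54. Inside the formate group the calculation gives O1-C8 with a bond order of 1.43 and C8-O2 with a bond order of 1.49. On the carbon chain the calculation gives C5-C9 with a bond order of 2.26 and C3-C5 with a bond order of 1.26. As an average, the two forming and breaking bonds have made 45% of their change in bond order on average. As for the course of events, along the path the bonds change in one stage.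

The forecaster's thought about charge on the carbon chain can be set beside the charges on C3. The calculation gives C3 with a charge of 0.08 e at the reactant end of the path and then C3 with a charge of 0.10 e at the transition state.

What does the shift cost? The convention comes ahead of the energies: barriers are counted from the minimum at the reactant end of the path; unless something else is named they are given in electronic energy, in the gas phase, at ωB97M-V/def2-TZVP//B3LYP-D3(BJ)/def2-SVP. The calculation gives a barrier of 40.5 kcal/mol in electronic energy above the minimum at the reactant end of the path at ωB97M-V/def2-TZVP//B3LYP-D3(BJ)/def2-SVP in the gas phase. For the balance between the propargyl ester and the allenyl ester it gives a reaction energy of -0.9 kcal/mol in electronic energy between the minima at the two ends of the path at ωB97M-V/def2-TZVP//B3LYP-D3(BJ)/def2-SVP in the gas phase.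

That leaves the four guesses, taken one by one. On the cost of the shift: the blind forecast of 37.0 kcal/mol for the barrier in electronic energy above the minimum at the reactant end of the path at ωB97M-V/def2-TZVP//B3LYP-D3(BJ)/def2-SVP in the gas phase came out 3.5 kcal/mol too low. On the new bond at the alkyne terminus: the blind forecast of 2.25 Å for O2-C9 at the transition state came out 0.48 Å too long. On the bond from C3 to the departing oxygen: the forecast of 2.05 Å for C3-O1 came out 0.30 Å too long. On where the saddle point sits: the blind forecast that the transition state would be central holds: the transition state is central.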